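`Cl[C:1]1=[CH:7]C[CH:2]=[CH:3]1.FC(F)(F)[CH:4]=[O:8]>>FC(F)(F)[C@@H:4]1[C@H:7]2C[C@H:2]([CH:3]=[C:1]2Cl)[O:8]1`

`Cl[C:1]1=[CH:7]C[CH:2]=[CH:3]1.C[CH:4]=[O:8]>>C[C@H:4]1[C@@H:7]2C[C@@H:2]([CH:3]=[C:1]2Cl)[O:8]1`

Read from left to right, both reactions drawn here are of one class: each is a hetero-Diels-Alder reaction of a diene with a heterodienophile.

The diene is common to the trifluoromethyl member and the methyl member: a five-membered carbon ring with a chlorine on C1, double bonds at C7-C1 and C3-C2, a single bond at C1-C3, and a methylene carbon linking C7 to C2. The heterodienophile in each member is an aldehyde, with its carbonyl group at C4-O8. In both members two bonds form, C7-C4 and C2-O8, and no pair of bonded atoms comes apart. C4-O8 drops to a single bond, as do C7-C1 and C3-C2, while C1-C3 rises to a double bond. The one group that is changed stands on C4: a trifluoromethyl group in the trifluoromethyl member, a methyl group in the methyl member. It is attached directly to an atom that gains a bond, and it takes part in neither new bond itself. Each product is a bicyclic ether. Its six-membered ring runs through C7, C4, O8, C2, C3 and C1, the methylene carbon bridges C7 and C2, and the chlorine remains on C1, now part of the C1-C3 double bond.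

Gaps of 1.0 kcal/mol or less are left uncalled; a barrier means, for both members, the height above the separated molecules; the level B3LYP-D3(BJ)/def2-SVP and the gas phase apply to every barrier here; the geometries come from B3LYP-D3(BJ)/def2-SVP for both kinds of energy, the harmonic frequencies from the same level; a zero-point-corrected energy holds the electronic energy and the zero-point energy of the harmonic vibrations.

In electronic energy the calculation gives 6.1 kcal/mol for the trifluoromethyl member and 16.1 kcal/mol for the methyl member, a gap of 10.0 kcal/mol with the trifluoromethyl member as the lower.

In the zero-point-corrected energy one finds a barrier of 8.3 kcal/mol for the trifluoromethyl member and of 18.8 kcal/mol for the methyl member, a gap of 10.5 kcal/mol with the trifluoromethyl member as the lower.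

Going from electronic energy to the zero-point-corrected energy, the barrier of the trifluoromethyl member moves by +2.2 kcal/mol, that of the methyl member by +2.7 kcal/mol: the gap (the methyl member's barrier less the trifluoromethyl member's) goes from +10.0 kcal/mol to +10.5 kcal/mol and so moves by 0.5 kcal/mol.

Over 509 counted pairs, made of 516 reactions of this class, barriers move by 2.1 kcal/mol in the median, gaps by 0.2 kcal/mol, each taken without its sign; in eight of ten pairs the gap moves by 0.4 kcal/mol at most; 357 of the pairs have a gap that is called in electronic energy: in the zero-point-corrected energy the order is kept in 344 of these, turned round in none and too close to call in 13; the count takes in this pair too.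

Where a further pair of the class comes in, what the gap is in electronic energy serves as the estimate in the zero-point-corrected energy, and eight of ten stay within 0.4 kcal/mol of that; against a gap's 0.2 kcal/mol, a barrier's own median move is 2.1 kcal/mol: twice as much or more; how true the harmonic treatment is lies outside these numbers.

With 0.5 kcal/mol, the move of this pair's gap lies beyond the allowance of 0.4 kcal/mol; the pair's order holds: the trifluoromethyl member has the lower barrier in electronic energy and in the zero-point-corrected energy.

How often such an estimate holds was counted on some computed cases of the class; for further cases it may hold less often.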